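A: Start with the drawing: `O=[N+]([O-])c1cccc(-c2cc[n:3][c:7]([N:2]=[N+:5]=[N-:8])c2)c1>>O=[N+]([O-])c1cccc(-c2cc[n:3]3[n:8][n:5][n:2][c:7]3c2)c1`. The azide chain N2, N5, N8 sits on C7, and C7 is bonded to the ring nitrogen N3. A nitrophenyl group stands on the pyridine ring, para to N3.

B: What has to change?

A: N3-N8 forms, and no bond breaks. The product carries a five-membered ring of four nitrogens and one carbon, fused to the six-membered ring. The step drawn here, read from left to right, is an azide-tetrazole ring closure.

B: What did a blind forecast make of those structures?

A: The forecaster reasoned that the azide would have to turn toward N3 and then bend strongly at N5. It expected the nitrophenyl group to pull electron density from the ring and weaken N3 as a donor, which should raise the barrier somewhat. The forecaster expected the closed form to lie below the azide, but it thought the electron-poor ring would trim the gain.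

B: How high is the barrier, then?

A: Unless something else is named, an energy here is an electronic energy at ωB97M-V/def2-TZVP on geometries from B3LYP-D3(BJ)/def2-SVP in the gas phase, and a barrier is counted from the reactant at its lowest located minimum. The calculation gives a barrier of 20.2 kcal/mol in electronic energy above the reactant at its lowest located minimum at ωB97M-V/def2-TZVP//B3LYP-D3(BJ)/def2-SVP in the gas phase. The blind forecast of 23.0 kcal/mol for the barrier in electronic energy above the reactant at its lowest located minimum at ωB97M-V/def2-TZVP//B3LYP-D3(BJ)/def2-SVP in the gas phase lies 2.8 kcal/mol over the calculated value.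

B: And with the zero-point term?

A: That brings a barrier of 19.7 kcal/mol in electronic energy with zero-point energy above the reactant at its lowest located minimum at ωB97M-V/def2-TZVP//B3LYP-D3(BJ)/def2-SVP in the gas phase. The next kind of energy offers a barrier of 19.1 kcal/mol in enthalpy above the reactant at its lowest located minimum at ωB97M-V/def2-TZVP//B3LYP-D3(BJ)/def2-SVP in the gas phase.

B: Now the free energy.

A: The harmonic treatment yields a barrier of 20.6 kcal/mol in free energy (harmonic, 1 atm) above the reactant at its lowest located minimum at ωB97M-V/def2-TZVP//B3LYP-D3(BJ)/def2-SVP in the gas phase. Treating the low modes after Grimme yields a barrier of 20.4 kcal/mol in free energy (low modes after Grimme, 1 atm) above the reactant at its lowest located minimum at ωB97M-V/def2-TZVP//B3LYP-D3(BJ)/def2-SVP in the gas phase.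

B: What does the standard state mean?

A: For a dissolved species, the standard state is a reference concentration of unit molarity, at which its free energy is quoted. On that scale the harmonic figure is a barrier of 20.6 kcal/mol in free energy (harmonic, 1 M) above the reactant at its lowest located minimum at ωB97M-V/def2-TZVP//B3LYP-D3(BJ)/def2-SVP in the gas phase. Its counterpart is a barrier of 20.4 kcal/mol in free energy (low modes after Grimme, 1 M) above the reactant at its lowest located minimum at ωB97M-V/def2-TZVP//B3LYP-D3(BJ)/def2-SVP in the gas phase.

B: Same geometries, other levels?

A: With the saddle point and the minima on both sides kept as optimised at B3LYP-D3(BJ)/def2-SVP, the barrier in electronic energy above the reactant at its lowest located minimum in the gas phase comes to 20.8 kcal/mol at B3LYP-D3(BJ)/def2-SVP, 18.0 kcal/mol at B3LYP-D3(BJ)/6-31G(d), 21.4 kcal/mol at M06-2X/6-31G(d), 22.2 kcal/mol at ωB97X-D/def2-SVP and 20.2 kcal/mol at ωB97M-V/def2-TZVP.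

B: And against the geometry's own level?

A: First, going from B3LYP-D3(BJ)/def2-SVP to B3LYP-D3(BJ)/6-31G(d)//B3LYP-D3(BJ)/def2-SVP, in electronic energy in the gas phase, lowers the barrier, counted from the reactant at its lowest located minimum, by 2.8 kcal/mol. Next, going from B3LYP-D3(BJ)/def2-SVP to M06-2X/6-31G(d)//B3LYP-D3(BJ)/def2-SVP, in electronic energy in the gas phase, moves the barrier, counted from the reactant at its lowest located minimum, by 0.6 kcal/mol, which counts as about the same. Finally, going from B3LYP-D3(BJ)/def2-SVP to ωB97X-D/def2-SVP//B3LYP-D3(BJ)/def2-SVP, in electronic energy in the gas phase, raises the barrier, counted from the reactant at its lowest located minimum, by 1.3 kcal/mol.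

B: Does a continuum solvent matter?

A: Acetonitrile comes first: going from the gas phase to a conductor-like polarizable continuum model of acetonitrile at B3LYP-D3(BJ)/def2-SVP, in electronic energy, lowers the barrier, counted from the reactant at its lowest located minimum, by 1.5 kcal/mol, and going from the gas phase to the SMD (solvation model based on density) continuum model of acetonitrile at B3LYP-D3(BJ)/def2-SVP, in electronic energy, lowers the barrier, counted from the reactant at its lowest located minimum, by 2.3 kcal/mol. Toluene comes second: going from the gas phase to a conductor-like polarizable continuum model of toluene at B3LYP-D3(BJ)/def2-SVP, in electronic energy, moves the barrier, counted from the reactant at its lowest located minimum, by 0.8 kcal/mol, which counts as about the same, and going from the gas phase to the SMD (solvation model based on density) continuum model of toluene at B3LYP-D3(BJ)/def2-SVP, in electronic energy, lowers the barrier, counted from the reactant at its lowest located minimum, by 1.4 kcal/mol.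

B: Where does the step lead?

A: The path ends with a -3.7 kcal/mol reaction energy in electronic energy between the minima at the two ends of the path at ωB97M-V/def2-TZVP//B3LYP-D3(BJ)/def2-SVP in the gas phase. The geometry's own level has a 1.8 kcal/mol reaction energy in electronic energy between the minima at the two ends of the path at B3LYP-D3(BJ)/def2-SVP in the gas phase. The calculation also holds a -3.7 kcal/mol reaction energy in electronic energy between the separate, relaxed molecules of the two sides at ωB97M-V/def2-TZVP//B3LYP-D3(BJ)/def2-SVP in the gas phase. The blind forecast of -5.0 kcal/mol for the reaction energy in electronic energy between the separate, relaxed molecules of the two sides at ωB97M-V/def2-TZVP//B3LYP-D3(BJ)/def2-SVP in the gas phase lies 1.3 kcal/mol under the calculated value and counts as a hit.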